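I read the left side of `CC[N:5]1CCCC1.C#C[CH2:1][Br:6]>>C#C[CH2:1][N+:5]1(CC)CCCC1.[Br-:6]` and start with the nitrogen. N5 carries an ethyl group and two ring carbons. The amine's ring has five atoms. So N5 has three carbons on it and no hydrogen. Now the other partner. C1 is a methylene carbon. It carries Br6 and sits right next to the carbon-carbon triple bond. The triple bond is terminal, with one hydrogen on its outer carbon. Br6 is the only halogen in the pair.

Next I read the right side. N5 now carries four carbons and a formal positive charge. The fourth carbon is C1. Br6 stands alone as a bromide anion. The ethyl group, the ring and the triple bond all stay as drawn. So I have the bond changes. N5-C1 forms. C1-Br6 breaks. One bond is new, one is lost, and both sit at C1. Two neutral molecules go in, and a cation and an anion come out.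

The step drawn here, read from left to right, is a Menshutkin reaction (an amine with an alkyl halide).

I commit to reading this from left to right. Two things stay open for me: where the transition state lies and how high it stands. I fix the terms before any number. Unless something else is named, an energy here is an electronic energy at B3LYP-D3(BJ)/ma-def2-SVP (with p functions on hydrogen) in a conductor-like polarizable continuum model of acetonitrile, and a barrier is counted from the complex of the two partners; the geometries were optimised in that medium too. The charges are IAO charges and the bond orders are of Wiberg's kind, in the IAO basis.

Now I walk the path from the reactant end. The bonds to watch are N5-C1 and C1-Br6. 2% into the stretch of the path in which the bonds change, the electronic energy at B3LYP-D3(BJ)/ma-def2-SVP (with p functions on hydrogen) in a conductor-like polarizable continuum model of acetonitrile stands at 1.5 kcal/mol above the complex of the two partners; N5-C1 is 2.71 Å long (bond order 0.05), C1-Br6 is 2.10 Å long (0.84).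

Where does the transition state lie? The transition state lies at 35% of the stretch of the path in which the bonds change. Judged by how far the bond changes have come, the transition state is early.

How do N5-C1 and C1-Br6 stand there? 35% into the stretch of the path in which the bonds change, the electronic energy at B3LYP-D3(BJ)/ma-def2-SVP (with p functions on hydrogen) in a conductor-like polarizable continuum model of acetonitrile stands at 5.6 kcal/mol above the complex of the two partners; N5-C1 is 2.38 Å long (bond order 0.24), C1-Br6 is 2.42 Å long (0.51).

How high is that barrier? The calculation arrives at a barrier in electronic energy above the complex of the two partners at B3LYP-D3(BJ)/ma-def2-SVP (with p functions on hydrogen) in a conductor-like polarizable continuum model of acetonitrile that comes to 5.6 kcal/mol. Beside it stands a barrier in electronic energy above the complex of the two partners at ωB97M-V/def2-TZVP//B3LYP-D3(BJ)/ma-def2-SVP (with p functions on hydrogen) in a conductor-like polarizable continuum model of acetonitrile that comes to 12.6 kcal/mol.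

The path runs in one stage.

Next I return to N5-C1 and C1-Br6. 95% into the stretch of the path in which the bonds change, the electronic energy at B3LYP-D3(BJ)/ma-def2-SVP (with p functions on hydrogen) in a conductor-like polarizable continuum model of acetonitrile stands at 17.5 kcal/mol below the complex of the two partners; N5-C1 is 1.70 Å long (bond order 0.82), C1-Br6 is 2.97 Å long (0.05). The point at 95% of that stretch is not the path's end: its energy stands 12.0 kcal/mol above the minimum at the product end of the path. The path has a -29.5 kcal/mol reaction energy in electronic energy between the minima at the two ends of the path at B3LYP-D3(BJ)/ma-def2-SVP (with p functions on hydrogen) in a conductor-like polarizable continuum model of acetonitrile.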